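`CCOC(=O)c1ccc([N:7]2[CH2:8][C:2]2(C#N)C#N)cc1`

What the structures alone establish is best kept apart from what the calculation adds. The reactant holds a three-membered ring of one nitrogen and two carbons. On that ring N7 carries a benzene ring, and the ring position opposite N7 bears an ethyl ester group. C2 carries two cyano groups and no hydrogen, while C8 is a methylene end with two hydrogens. The step as drawn is `CCOC(=O)c1ccc([N:7]2[CH2:8][C:2]2(C#N)C#N)cc1>>CCOC(=O)c1ccc([N+:7](=[CH2:8])[C-:2](C#N)C#N)cc1`. As drawn, from left to right, this step is a ring opening of an aziridine to an azomethine ylide.

The drawing marks one bond that breaks, C2-C8, the ring bond between the carbon with the cyano groups and the methylene end. On the right-hand side the three atoms form an open chain, with N7 in the middle, bonded to both C2 and C8, and N7-C8 rises to a double bond. N7 there bears a formal positive charge and C2 a formal negative charge. The ester group, the benzene ring and the two cyano groups are drawn alike on both sides.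

The drawing says nothing on energies or on the course of these changes, and for those the discussion turns to the calculated path. For that path, unless something else is named, an energy here is an electronic energy at B3LYP-D3(BJ)/def2-SVP in the gas phase, and a barrier is counted from the minimum at the reactant end of the path. Likewise, the charges are IAO charges and the bond orders are of Wiberg's kind, in the IAO basis. The path runs in one stage. The bond to look at along it is C2-C8. At 2% of the stretch of the path in which the bonds change the electronic energy at B3LYP-D3(BJ)/def2-SVP in the gas phase is 8.6 kcal/mol above the minimum at the reactant end of the path, with C2-C8 at 1.60 Å (bond order 0.86).

Where does C2-C8 reach the middle of its change? C2-C8 reaches half of its change at 57% of the stretch of the path in which the bonds change. Where does the transition state lie? The transition state comes at 64% of that stretch. How is that position to be judged? Judged by how far the bond changes have come, the transition state is central. How high is the barrier? The calculation finds a barrier in electronic energy above the minimum at the reactant end of the path at B3LYP-D3(BJ)/def2-SVP in the gas phase that comes to 24.6 kcal/mol. Beside it stands a barrier in electronic energy above the minimum at the reactant end of the path at ωB97M-V/def2-TZVP//B3LYP-D3(BJ)/def2-SVP in the gas phase that comes to 32.8 kcal/mol.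

The atoms to look at here are C2 and C8. At 99% of the stretch of the path in which the bonds change the electronic energy at B3LYP-D3(BJ)/def2-SVP in the gas phase is 20.3 kcal/mol above the minimum at the reactant end of the path, with C2-C8 at 2.20 Å (bond order 0.27). The point at 99% of that stretch is not the path's end: its energy stands 20.6 kcal/mol above the minimum at the product end of the path. The step carries a reaction energy in electronic energy between the minima at the two ends of the path at B3LYP-D3(BJ)/def2-SVP in the gas phase that comes to -0.3 kcal/mol. On the same geometries the more reliable ωB97M-V/def2-TZVP gives this step a reaction energy of +7.6 kcal/mol. In electronic energy the step is therefore uphill, not downhill.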